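Start with what is drawn: `CS[c:7]1o[cH:2][cH:6][cH:5]1.C1COC([CH:1]=[O:4])O1>>CS[C@@:7]12O[C@@H:2]([CH:6]=[CH:5]1)[C@@H:1](C1OCCO1)[O:4]2`. In `CS[c:7]1o[cH:2][cH:6][cH:5]1` the methylthio group sits on C7, a ring carbon bonded to the ring oxygen. C2, on the other side of that oxygen, carries a hydrogen. The methoxy member, `CO[c:7]1o[cH:2][cH:6][cH:5]1`, has a methoxy group on C7 and is otherwise the same furan. The partner in both reactions is `C1COC([CH:1]=[O:4])O1`, an aldehyde whose carbon C1 carries a five-membered ring with two oxygens in it. Two bonds form, C2-C1 and C7-O4. In the drawn product C6-C5 is the double bond, while C2-C6, C5-C7 and C1-O4 drop to single bonds. The group that varies therefore stands directly on an atom that takes a new bond.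

The forecaster expected positive charge to gather at C7 at the transition state. It reasoned that the lone pairs of oxygen would overlap better with the carbon p orbital than the more diffuse lone pairs of sulfur. Methoxy should therefore support that charge better than methylthio, and the polarizability of sulfur should offset part of the difference. It concluded that the methoxy member would have the lower barrier, and it put a figure on the gap.

The setting: the setting, unless another is named: electronic energy, ωB97M-V/def2-TZVP//B3LYP-D3(BJ)/def2-SVP, the gas phase, with a barrier measured from the separated molecules. The blind forecast that the methoxy member would have the lower barrier holds: the barrier in electronic energy above the separated molecules at ωB97M-V/def2-TZVP//B3LYP-D3(BJ)/def2-SVP in the gas phase for the methylthio member, 13.9 kcal/mol, is higher than that for the methoxy member, 8.4 kcal/mol. As for the size of the gap, the blind forecast of 2.0 kcal/mol for the gap by which the methoxy member would lie below the other, both barriers taken in electronic energy above the separated molecules at ωB97M-V/def2-TZVP//B3LYP-D3(BJ)/def2-SVP in the gas phase, came out 3.5 kcal/mol too small. In the calculation, the barrier in electronic energy above the separated molecules at ωB97M-V/def2-TZVP//B3LYP-D3(BJ)/def2-SVP in the gas phase of the methylthio member lies 5.5 kcal/mol above that of the methoxy member.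

Now the two transition states, bond by bond. A note on terms: by bond order is meant the Wiberg bond order in the IAO basis, at B3LYP-D3(BJ)/def2-SVP. The group sits on C7. The bond to ask about then is C7-O4. C7-O4 at the transition state of the methylthio member, 2.13 Å, is shorter than that bond at the transition state of the methoxy member, 2.25 Å. In terms of bond order, the share of its change in bond order that C7-O4 has made at the transition state of the methoxy member, 23%, is smaller than that at the transition state of the methylthio member, 34%.

Next comes the other new bond, at C2, across the ring oxygen from the group. The share of its change in bond order that C2-C1 has made at the transition state of the methoxy member, 67%, is smaller than that at the transition state of the methylthio member, 76%. Looking inside each member, at the transition state of the methoxy member, C2-C1 is further along than C7-O4, and at the transition state of the methylthio member, C7-O4 is less advanced than C2-C1. On the position along the path, the transition state is central in both members.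

Where does the step end? The products are `CS[C@:7]12[CH:5]=[CH:6][C@H:2](O1)[C@@H:1](C1OCCO1)[O:4]2` and `CO[C@@:7]12[CH:5]=[CH:6][C@@H:2](O1)[C@H:1](C1OCCO1)[O:4]2`, with C7 bonded to two oxygens and a sulfur in the methylthio member and to three oxygens in the methoxy member. The reaction energy in electronic energy between the separate, relaxed molecules of the two sides at ωB97M-V/def2-TZVP//B3LYP-D3(BJ)/def2-SVP in the gas phase for the methoxy member, -10.0 kcal/mol, is lower than that for the methylthio member, -3.4 kcal/mol.

One further pair of barriers, taken straight from the geometry calculation: the barrier in electronic energy above the separated molecules at B3LYP-D3(BJ)/def2-SVP in the gas phase for the methylthio member, 9.9 kcal/mol, is higher than that for the methoxy member, 4.5 kcal/mol.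

Back to the carbon-carbon contact at the saddle point: C2-C1 at the transition state of the methylthio member, 1.71 Å, is shorter than that bond at the transition state of the methoxy member, 1.78 Å.

How does the barrier go with the C2-C1 distance at the transition state?

In this pair the lower barrier in electronic energy above the separated molecules at ωB97M-V/def2-TZVP//B3LYP-D3(BJ)/def2-SVP in the gas phase goes with the longer C2-C1 distance at the transition state.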